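Before we pick up the marker, let us be clear about what the forecaster had in front of it: the structures, the bonds that change, the level, the medium and the question asked, and no number from the calculation. So we draw the step as it stood: `COC(=O)[C:4]#[N+:6][N-:1]C.CC[C:3]#[CH:8]>>CC[c:3]1[n:1](C)[n:6][c:4](C(=O)OC)[cH:8]1`.

The step drawn here, read from left to right, is a 1,3-dipolar cycloaddition of a nitrile imine to an alkyne.

Partner A is `C[N-:1][N+:6]#[C:4]C(=O)OC`, which bears N1, C4 and N6, and partner B is `[CH:8]#[C:3]CC`, which bears C3 and C8. Let us read the drawing slowly. In partner A, C4 carries the ester group and is triple-bonded to N6, which bears the formal positive charge. N1 bears the formal negative charge and a methyl group. In partner B, C3 carries an ethyl group, C8 carries a hydrogen, and the two are joined by a triple bond. Two bonds form, C4-C8 and N1-C3, and the drawn product has C3, C8, C4, N6 and N1 in a ring of five atoms.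

Now let us walk through the forecaster's reasoning, with nothing but this drawing on the board. The forecaster reasoned that the ester group would make C4 the electrophilic end of the dipole, and that the methyl group would make N1 the nucleophilic end. It judged that C8 would be the exposed end of the alkyne, and it thought the ethyl group would leave C3 the more encumbered carbon. The forecaster expected C4-C8 to be the shorter contact at the transition state, and it expected N1-C3 to be the longer one because the ethyl group would encumber C3.

Then comes the height of the climb. The forecaster judged the linear dipole to be a reactive species with no stabilization to lose. Some free energy should still be spent on bending both partners, and more should go on the motion given up in leaving the complex. From these items the forecaster inferred a definite barrier above the complex of the two partners. It expected both forming bonds to be still long at the saddle point, so it judged that the transition state would be early.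

Now we wipe a corner of the board and go to the calculation, one item at a time, with geometry before energy. The calculation locates a saddle point with a single imaginary frequency of 317i cm-1. Between the two carbons, the optimised structure has a C4-C8 distance of 2.27 Å at the transition state. The forecast of 2.20 Å for C4-C8 is 0.07 Å shorter than the calculated value and counts as a hit. Across the nitrogen end we read an N1-C3 distance of 2.59 Å. The forecast of 2.60 Å for N1-C3 is 0.01 Å longer than the calculated value and counts as a hit.

To judge those contacts we want the finished ring beside them, and there we read a C4-C8 distance of 1.42 Å at the product end of the path and an N1-C3 distance of 1.37 Å. Distances alone leave us short of a measure of progress, so we bring in bond orders. The bond orders are of Wiberg's kind, in the IAO basis and the charges are IAO charges, at B3LYP-D3(BJ)/def2-SVP. At the saddle point the new contacts carry a C4-C8 bond order of 0.22 at the transition state and an N1-C3 bond order of 0.13. Inside the partners we find an N6-N1 bond order of 1.54, a C4-N6 bond order of 1.97 and a C8-C3 bond order of 2.66. C4-C8 has made 17% of its change in bond order, and N1-C3 has made 10% of its change in bond order. The two forming bonds have made 14% of their change in bond order on average. The blind forecast that the transition state would be early holds: this is an early transition state.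

The imaginary mode adds its own detail to the board. Of the stretching of the two forming bonds in the imaginary mode, C4-C8 makes up 81%. Along the path C4-C8 changes before N1-C3. Along the path the bonds change in one stage.

That brings us to energies, and we should fix the convention before writing any of them down. What follows is free energy (low modes after Grimme, 1 M) at ωB97M-V/def2-TZVP on geometries from B3LYP-D3(BJ)/def2-SVP in the gas phase, with each barrier counted from the complex of the two partners, wherever nothing else is named. We begin with the frontier orbitals of the two partners. The gap from the HOMO of partner A to the LUMO of partner B at B3LYP-D3(BJ)/def2-SVP, 7.6 eV, is larger than the gap from the HOMO of partner B to the LUMO of partner A at B3LYP-D3(BJ)/def2-SVP, 6.0 eV. Next comes the price of bending each partner into its saddle-point shape. The electronic distortion energy of partner A at B3LYP-D3(BJ)/def2-SVP in the gas phase, 10.9 kcal/mol, is larger than that of partner B, 3.4 kcal/mol. On the other side of the ledger stands an electronic interaction energy of -10.9 kcal/mol between the two distorted partners at the transition state at B3LYP-D3(BJ)/def2-SVP in the gas phase. The whole path, from one end to the other, comes with a reaction energy of -103.3 kcal/mol at ωB97M-V/def2-TZVP//B3LYP-D3(BJ)/def2-SVP in the gas phase, in free energy (low modes after Grimme, 1 M), between the minima at the two ends of the path.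

Two climbs remain to be written down. The electronic profile carries a 3.3 kcal/mol barrier at B3LYP-D3(BJ)/def2-SVP in the gas phase, in electronic energy, above the separated molecules. The step itself comes with a 13.5 kcal/mol barrier at ωB97M-V/def2-TZVP//B3LYP-D3(BJ)/def2-SVP in the gas phase, in free energy (low modes after Grimme, 1 M), above the complex of the two partners. The blind forecast of 17.0 kcal/mol for the barrier in free energy (low modes after Grimme, 1 M) above the complex of the two partners at ωB97M-V/def2-TZVP//B3LYP-D3(BJ)/def2-SVP in the gas phase lies 3.5 kcal/mol over the calculated value.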